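I start with the drawing: `CO[C:8]1=[CH:9][CH:1]=[CH:4]C1.c1coc(C[CH:3]=[O:2])n1>>CO[C@:8]12C[C@H:4]([CH:1]=[CH:9]1)[O:2][C@H:3]2Cc1ncco1`. C8 carries the methoxy group and sits in a five-membered ring. C8 is doubly bonded to C9. C1 is doubly bonded to C4, and a ring methylene joins C4 to C8. In the partner, C3 is the aldehyde carbon, doubly bonded to O2. A methylene links C3 to the oxazole ring.

I settle the bonds now. Two bonds form: C8-C3 and C4-O2. C3-O2 drops to a single bond. C8-C9 drops to a single bond. C1-C4 drops to a single bond. C9-C1 rises to a double bond. The transition state is exo, and its reacting atoms form a ring of six atoms.

As drawn, from left to right, this step is a hetero-Diels-Alder reaction of a diene with a heterodienophile.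

How high should this climb be? The forecaster reasoned that the methoxy group would push hardest onto C9 and C4. The forecaster judged that joining C8 to the carbonyl carbon C3 would suit the polarity of the partners poorly. It thought the aldehyde would be weakly activated. It reasoned that the locked shape of the diene ring would have to carry the step. The forecaster concluded that the barrier would lie above that of a typical all-carbon cycloaddition of this diene. On the energy of the whole step, the forecaster reasoned that two pi bonds would be traded for two sigma bonds. It expected the reaction to release energy, with a gain smaller than in an all-carbon case.

I need a convention now: unless something else is named, barriers are counted from the separated molecules and given in electronic energy, in the gas phase, at ωB97M-V/def2-TZVP//B3LYP-D3(BJ)/def2-SVP. The calculation gives a barrier that comes to 21.3 kcal/mol above the separated molecules, in electronic energy at ωB97M-V/def2-TZVP//B3LYP-D3(BJ)/def2-SVP in the gas phase. The blind forecast of 25.0 kcal/mol for the barrier in electronic energy above the separated molecules at ωB97M-V/def2-TZVP//B3LYP-D3(BJ)/def2-SVP in the gas phase lies 3.7 kcal/mol over the calculated value.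

I take that bare value as my start and go through the other kinds of energy one at a time. Zero-point energy comes next, with a barrier that comes to 23.5 kcal/mol above the separated molecules, in electronic energy with zero-point energy at ωB97M-V/def2-TZVP//B3LYP-D3(BJ)/def2-SVP in the gas phase. Enthalpy brings a barrier that comes to 22.5 kcal/mol above the separated molecules, in enthalpy at ωB97M-V/def2-TZVP//B3LYP-D3(BJ)/def2-SVP in the gas phase. The free energy shows a barrier that comes to 37.6 kcal/mol above the separated molecules, in free energy (harmonic, 1 atm) at ωB97M-V/def2-TZVP//B3LYP-D3(BJ)/def2-SVP in the gas phase. Treating the low modes differently, I read a barrier that comes to 38.2 kcal/mol above the separated molecules, in free energy (low modes after Grimme, 1 atm) at ωB97M-V/def2-TZVP//B3LYP-D3(BJ)/def2-SVP in the gas phase.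

One term still needs a definition. For a dissolved species, the standard state is the reference concentration at which its free energy is counted. With that reference, the step has a barrier that comes to 35.7 kcal/mol above the separated molecules, in free energy (harmonic, 1 M) at ωB97M-V/def2-TZVP//B3LYP-D3(BJ)/def2-SVP in the gas phase. The Grimme treatment then gives a barrier that comes to 36.3 kcal/mol above the separated molecules, in free energy (low modes after Grimme, 1 M) at ωB97M-V/def2-TZVP//B3LYP-D3(BJ)/def2-SVP in the gas phase.

Now I go to where the step leads. The path has a reaction energy of -2.8 kcal/mol between the minima at the two ends of the path, in electronic energy at ωB97M-V/def2-TZVP//B3LYP-D3(BJ)/def2-SVP in the gas phase. The geometry method gives a reaction energy of 2.0 kcal/mol between the minima at the two ends of the path, in electronic energy at B3LYP-D3(BJ)/def2-SVP in the gas phase. The two sides show a reaction energy of -9.6 kcal/mol between the separate, relaxed molecules of the two sides, in electronic energy at ωB97M-V/def2-TZVP//B3LYP-D3(BJ)/def2-SVP in the gas phase. The blind forecast of -15.0 kcal/mol for the reaction energy in electronic energy between the separate, relaxed molecules of the two sides at ωB97M-V/def2-TZVP//B3LYP-D3(BJ)/def2-SVP in the gas phase lies 5.4 kcal/mol under the calculated value.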